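Which bonds have to be made and which broken, label by label, in `C[c:5]1nc[cH:6][n:2][n:7]1.CC(C)[C:4]#[CH:8]>>CC(C)[c:4]1[cH:6]cn[c:5](C)[cH:8]1.[N:2]#[N:7]`?

The step drawn here, read from left to right, is a Diels-Alder reaction of a triazine or pyridazine with an alkyne in which dinitrogen leaves in the same kinetic step. From the saddle point the path followed at this level leads down to the aromatic ring and dinitrogen and passes the bicyclic adduct's geometry without stopping at a minimum.

Two bonds form, C5-C8 and C6-C4, and two break, C5-N7 and N2-C6.

What are the two molecules on the left? `Cc1nccnn1` is a triazine, a six-membered ring of three nitrogen atoms and three carbon atoms. `[CH:8]#[C:4]C(C)C` is an alkyne, with a triple bond between C4 and C8.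

What sits at the reacting atoms? C5 carries a methyl group and stands between N7 and the unlabelled ring nitrogen. C6 carries a hydrogen and is bonded to N2 and to the unlabelled ring carbon. C4 carries an isopropyl group, and C8 carries a hydrogen.

What stands on the right? `C[c:5]1[cH:8][c:4](C(C)C)[cH:6]cn1` is a pyridine, a six-membered ring of five carbon atoms and one nitrogen atom. In this ring C8 and C4 form the link between C5 and C6, and the methyl group on C5 stands next to the ring nitrogen. `[N:2]#[N:7]` is dinitrogen, with N2 and N7 joined by a triple bond.

The energies are electronic, in the gas phase; the geometries come from B3LYP-D3(BJ)/def2-SVP and stay the same at both levels; a reaction energy is the difference between the separate, relaxed molecules of the two sides. This step's reaction energy reads -93.0 kcal/mol at B3LYP/def2-SVP and -96.8 kcal/mol at B3LYP-D3(BJ)/def2-SVP: the reaction energy shifts by -3.8 kcal/mol. In this class, with 156 steps counted, the shift has a median of -3.9 kcal/mol, eight of ten from -5.6 kcal/mol to -2.8 kcal/mol; among those counted, this step lies inside that span. As to a further step of the class, its reaction energy at B3LYP/def2-SVP less 3.9 kcal/mol stands for the one at B3LYP-D3(BJ)/def2-SVP; 1.7 kcal/mol is the margin, as far as that span reaches from the median; the margin tells how well the one level can stand in for the other in this class, not how accurate either is. Applied to this step, the rule turns -93.0 kcal/mol into -96.9 kcal/mol (less 3.9 kcal/mol), where B3LYP-D3(BJ)/def2-SVP gives -96.8 kcal/mol; the two values lie 0.1 kcal/mol apart, inside the margin.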